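`C[C:2](C)=[S+:8][O-:3].C[C:9]#[C:4]c1ccoc1`

Let us start with the ring on the board, the five atoms in which the bonds change: C2, S8, O3, C4 and C9. We write the step out in full, with the labels on the reacting atoms: `C[C:2](C)=[S+:8][O-:3].C[C:9]#[C:4]c1ccoc1>>C[C:2]1(C)[S:8][O:3][C:4](c2ccoc2)=[C:9]1C`. The step drawn here, read from left to right, is a 1,3-dipolar cycloaddition of a sulfine (a thiocarbonyl oxide) to an alkyne.

We take the two molecules on the left one at a time. The sulfine is `C[C:2](C)=[S+:8][O-:3]`: C2 carries two methyl groups and a double bond to S8, S8 carries the formal positive charge, and O3, bonded to S8, carries the formal negative charge. The alkyne is `C[C:9]#[C:4]c1ccoc1`: C9 carries a methyl group, C4 carries the furan ring, and a triple bond joins C9 and C4.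

On the right of the arrow we draw `C[C:2]1(C)[S:8][O:3][C:4](c2ccoc2)=[C:9]1C`. Let us walk round its ring: C2, with both its methyl groups, is bonded to S8, S8 to O3, O3 to C4, C4 to C9, and C9 back to C2. That makes a five-membered ring in which sulfur and oxygen are neighbours, and the drawing holds no formal charges. C4 keeps the furan ring and C9 keeps its methyl group.

Now we list the changes. Two bonds form, C2-C9 and O3-C4. C2-S8 drops to a single bond. C9-C4 is drawn as a triple bond on the left and as a double bond on the right.

We need the conventions on the board next. Unless something else is named, an energy here is an electronic energy at B3LYP-D3(BJ)/def2-SVP in the gas phase, and a barrier is counted from the complex of the two partners. Bond orders are Wiberg bond orders in the IAO basis and charges are IAO charges. The path has a single stage.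

We now read the atom pairs C2 with C9 and O3 with C4. At 1% of the stretch of the path in which the bonds change the electronic energy at B3LYP-D3(BJ)/def2-SVP in the gas phase is 15.7 kcal/mol above the complex of the two partners, with C2-C9 at 2.68 Å (bond order 0.05), O3-C4 at 2.58 Å (0.05).

Where does the transition state lie? The transition state comes at 37% of the stretch of the path in which the bonds change.

What do C2-C9 and O3-C4 show at that point? At 37% of the stretch of the path in which the bonds change the electronic energy at B3LYP-D3(BJ)/def2-SVP in the gas phase is 25.4 kcal/mol above the complex of the two partners, with C2-C9 at 2.19 Å (bond order 0.36), O3-C4 at 2.24 Å (0.26).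

How far along in bond order is the transition state? The two forming bonds have made 31% of their change in bond order at the transition state, on average: by that measure (under 40% early, over 60% late) it is early; where it lies on the way, in per cent of the stretch, is another measure.

How high is the barrier? The calculation arrives at a barrier in electronic energy above the complex of the two partners at B3LYP-D3(BJ)/def2-SVP in the gas phase that comes to 25.4 kcal/mol. Beside it we write a barrier in electronic energy above the complex of the two partners at ωB97M-V/def2-TZVP//B3LYP-D3(BJ)/def2-SVP in the gas phase that comes to 32.2 kcal/mol.

Now we go on along the path, to C2-C9 and O3-C4 once more. At 98% of the stretch of the path in which the bonds change the electronic energy at B3LYP-D3(BJ)/def2-SVP in the gas phase is 24.6 kcal/mol below the complex of the two partners, with C2-C9 at 1.58 Å (bond order 0.95), O3-C4 at 1.48 Å (0.95).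

The point at 98% of that stretch is not the path's end: its energy stands 20.6 kcal/mol above the minimum at the product end of the path. Over the whole step the calculation has a reaction energy of -45.2 kcal/mol in electronic energy between the minima at the two ends of the path at B3LYP-D3(BJ)/def2-SVP in the gas phase. A basis as small as def2-SVP describes oxidised sulfur poorly. With the geometries unchanged, a better level, ωB97M-V/def2-TZVP, gives this step a reaction energy of -38.9 kcal/mol.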